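`O=C1CC[N+:4](=[CH2:7])[N-:1]1.CS(=O)(=O)[C:9](C)=[CH2:6]>>CS(=O)(=O)[C@@:9]1(C)[CH2:7][N:4]2CCC(=O)[N:1]2[CH2:6]1`

`O=C1CC[N+:4](=[CH2:7])[N-:1]1.CC(=O)[C:9](C)=[CH2:6]>>CC(=O)[C@@:9]1(C)[CH2:7][N:4]2CCC(=O)[N:1]2[CH2:6]1`

Taken from left to right as drawn, each of the two reactions is a 1,3-dipolar cycloaddition of an azomethine imine to an alkene.

The single change between the two reactions is the group on C9: a methylsulfonyl group in the methylsulfonyl member, an acetyl group in the acetyl member. The left-hand side of each reaction holds two molecules. One is the azomethine imine, common to both members: a five-membered ring with a carbonyl group next to N1, where N1 carries the negative formal charge and N4 the positive one, and where N4 is doubly bonded to the methylene carbon C7. The other is an alkene, whose C9 carries a methyl group and the changed group and whose C6 is a terminal methylene carbon. The right-hand side of each reaction holds one bicyclic molecule. Two bonds form, C7-C9 and N1-C6. C7-N4 drops to a single bond, and C9-C6 drops to a single bond. A new five-membered ring of N1, N4, C7, C9 and C6 closes, fused to the ring of the azomethine imine at N1 and N4, and the formal charges are gone. The changed group sits on C9 on each side, and C9 is an atom whose bonds change: an alkene carbon on the left-hand side, a carbon of the new ring on the right-hand side.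

Two reaction energies within 1.0 kcal/mol of each other are too close to call; otherwise the more negative one is named as the lower; both reaction energies are defined alike: the difference between the separate, relaxed molecules of the two sides, with the left-hand side subtracted; the four reaction energies are electronic energies, computed for the gas phase; the four numbers rest on the structures optimised at B3LYP-D3(BJ)/def2-SVP.

The methylsulfonyl member's reaction energy at B3LYP/def2-SVP amounts to -35.1 kcal/mol, the acetyl member's to -29.3 kcal/mol, so that the methylsulfonyl member lies 5.8 kcal/mol lower.

At B3LYP-D3(BJ)/def2-SVP the reaction energy of the methylsulfonyl member is -47.8 kcal/mol and that of the acetyl member -39.1 kcal/mol; the difference comes to 8.7 kcal/mol, and the lower value belongs to the methylsulfonyl member.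

On paper, the acetyl member's reaction forwards and the methylsulfonyl member's backwards add up to an exchange, whose energy is the acetyl member's reaction energy less the methylsulfonyl member's.

Between B3LYP/def2-SVP and B3LYP-D3(BJ)/def2-SVP the shifts in reaction energy are -12.7 kcal/mol for the methylsulfonyl member, -9.8 kcal/mol for the acetyl member; the difference was +5.8 kcal/mol and becomes +8.7 kcal/mol: a change of 2.9 kcal/mol.

From 303 reactions of this class 288 pairs were formed and counted: signs aside, the median is 8.4 kcal/mol for a reaction energy's shift and 0.7 kcal/mol for a difference's change, and 1.4 kcal/mol bounds the change in eight pairs out of ten; a lower member can be named at B3LYP/def2-SVP in 199 pairs: at B3LYP-D3(BJ)/def2-SVP the same member is lower in 174, the other in 2, and the call is too close in 23; this pair was itself counted for the class.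

In the case of one more pair from this class, take the difference at B3LYP-D3(BJ)/def2-SVP to be its value at B3LYP/def2-SVP: within 1.4 kcal/mol of that value eight times out of ten; in 174 of the 199 ranked pairs the lower member stays the same; single reaction energies are shifted at least twice as much, 8.4 kcal/mol against 0.7 kcal/mol in the median; what is measured is the change of level, not the error of either level.

For this pair the rule is off by 2.9 kcal/mol, a miss outside the 1.4 kcal/mol that covers eight pairs in ten; the methylsulfonyl member stays the lower member, at B3LYP/def2-SVP and at B3LYP-D3(BJ)/def2-SVP.

How often such an estimate holds was counted on some computed cases of the class; for further cases it may hold less often.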